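What do the forming and breaking bonds look like at the transition state of the step below, and how high is its barrier?

The step as drawn is `c1cccc(CN2CCC[N:3](Cc3ccccc3)[C@H](C2)CO)c1.C[CH2:8][Br:9]>>C[CH2:8][N@+:3]1(Cc2ccccc2)CCCN(Cc2ccccc2)C[C@@H]1CO.[Br-:9]`. The step is a substitution of halide by a tertiary amine.

The substrate is a seven-membered ring with two ring nitrogens, each bearing a benzyl group. N3 is one of them. It is bonded to three carbons: its benzyl carbon, a ring methylene and the ring carbon that bears the hydroxymethyl group. In the bromoethane, C8 is a methylene that bears a methyl group and Br9. One bond forms, N3-C8, and one breaks, C8-Br9. In the product N3 has four carbons around it and carries a formal positive charge, and Br9 is bromide.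

How long are N3-C8 and C8-Br9 in the three pictures? For the breaking bond, the computation returns C8-Br9 of length 1.95 Å at the path's reactant end. For the forming bond, it has N3-C8 measuring 1.52 Å at the product end of the path. Between these pictures stands N3-C8 at 1.99 Å and C8-Br9 at 2.56 Å at the saddle.

How far has each bond changed at the transition state? On that question, GFN2-xTB supplied both the charges and the Wiberg bond orders. The calculation finds an N3-C8 bond order of 0.37 in the transition state beside a C8-Br9 bond order of 0.51.

Which partner gives electrons? The substrate has given up charge at the saddle point, and the bromoethane has taken up charge at the saddle point.

What remains is the height of the step. Counting starts at the partners' complex, in gas-phase electronic energy, where nothing else is named. The neural network potential OrbMol v2 yielded both energies and geometries. For this step, the calculation comes to a barrier of 31.1 kcal/mol. The barrier belongs to a single initial conformer. The potential was trained to match ωB97M-V with def2-TZVPD.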